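Let us start with what the forecaster has on the board and what it lacks. It has the two drawn molecules, the product, the list of bonds that change, the method and the medium. It has no energy, no length, no bond order. To fix names, partner A is `C[N:9]([CH2:8]N)[C:7](=[O:1])O`, which bears O1, C7, C8 and N9, and partner B is `[OH2:6]`, which bears H6 and O6. The whole reaction is `C[N:9]([C:7](O)=[O:1])[CH2:8]N.[OH2:6]>>C[N:9]([OH:6])[C:7](O)([OH:1])[CH2:8]N`.

We read the drawing as anyone can. C7-C8 forms, N9-O6 forms and O1-H6 forms. C8-N9 breaks and O6-H6 breaks. The carbonyl bond C7-O1 drops to a single bond. The aminomethyl carbon leaves the nitrogen and lands on the neighbouring acid carbon, while partner B is split between the nitrogen and the carbonyl oxygen. The reacting atoms close a ring of six atoms at the saddle point.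

Now the forecaster's argument. The forecaster reasoned that a carbon-nitrogen bond would have to break with no leaving group to help. It reasoned that the water would have to be split with no second water to pass the proton on. In the forecaster's view the lone pair on the nitrogen should be turned toward the incoming oxygen, and the carbonyl should give up its pi bond. The forecaster judged that neither the methyl group, nor the terminal amine, nor the hydroxyl on the acid carbon would help. It therefore expected a barrier above that of an ordinary carbonyl hydration. The forecaster thought that the product should lie above the reactants, since a carbonyl and a carbon-nitrogen bond would be traded for a nitrogen-oxygen bond and a carbon bearing several hydroxyl groups. From this the forecaster concluded that the transition state would be late, that the new nitrogen-oxygen bond should already be fairly short there, and that the proton should be close to the carbonyl oxygen.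

We turn to the calculation and begin with geometry. At the nitrogen, the optimised structure has N9-O6 measuring 2.03 Å at the transition state, against N9-O6 measuring 1.45 Å at the product end of the path. The blind forecast of 1.75 Å for N9-O6 at the transition state was 0.28 Å too short. Next the proton, which sits between two oxygens. On the carbonyl side we find O1-H6 measuring 1.43 Å, and on the water side O6-H6 measuring 1.07 Å. For the contact to O1, the forecast of 1.20 Å for O1-H6 was 0.23 Å too short. The migrating carbon comes next, with C8-N9 measuring 2.36 Å and C7-C8 measuring 1.70 Å.

How high is the saddle point? One convention before we write an energy: unless something else is named, an energy here is an electronic energy at ωB97M-V/def2-TZVP on geometries from B3LYP-D3(BJ)/def2-SVP in the gas phase, and a barrier is counted from the separated molecules. The climb comes out as a 97.8 kcal/mol barrier in electronic energy above the separated molecules at ωB97M-V/def2-TZVP//B3LYP-D3(BJ)/def2-SVP in the gas phase. The blind forecast of 75.0 kcal/mol for the barrier in electronic energy above the separated molecules at ωB97M-V/def2-TZVP//B3LYP-D3(BJ)/def2-SVP in the gas phase was 22.8 kcal/mol too low.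

How far has each bond come? A word on terms: by bond order is meant the Wiberg bond order in the IAO basis, by charge the IAO charge, at B3LYP-D3(BJ)/def2-SVP. For the migrating carbon, C8-N9 has made 90% of its change in bond order at the transition state, and C7-C8 has made 72% of its change in bond order. At the nitrogen, N9-O6 has made 39% of its change in bond order. For the proton, O1-H6 has made 25% of its change in bond order, and O6-H6 has made 26% of its change in bond order. Over the whole set, on average the several forming and breaking bonds stand at 50% of their change in bond order. On the place of the saddle point along the path, the blind forecast that the transition state would be late does not hold: this is a central transition state.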